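`C[CH:2](C)[CH2:1][OH:7].O=[C:8]=[O:3]`

Let us list the bonds on the board. C2-C8 forms and O3-H7 forms; C2-C1 breaks and O7-H7 breaks. The reactants are the alcohol `C[CH:2](C)[CH2:1][OH:7]` and carbon dioxide, `O=[C:8]=[O:3]`. The products are the acid `C[CH:2](C)[C:8](=O)[OH:3]` and formaldehyde, `[O:7]=[CH2:1]`.

What sits around these atoms? C2 carries two methyl groups and one hydrogen, and it is bonded to the methylene carbon C1, which bears the hydroxyl oxygen O7. H7 is the hydroxyl hydrogen. In the acid, C2 is bonded to the carbon of carbon dioxide, C8, and the former H7 is bonded to O3. C1-O7 rises to a double bond, and C8-O3 drops to a single bond. The reacting atoms C2, C1, O7, H7, O3 and C8 form a ring of six atoms at the transition state.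

We have two carbon-carbon changes at C2 and two changes at H7. How long is each of the four bonds at the saddle point? Which have made the greater share of their change, the two bonds at C2 or the two bonds at H7?

The RGD1 data set gives the saddle point and the energies: electronic energies at B3LYP-D3/TZVP in the gas phase, each side as the set optimised it, each molecule on its own. Ours, on the set's geometries, are the bond orders (Wiberg, IAO basis) and the IAO charges, at B3LYP-D3(BJ)/def2-SVP. The set assigned the saddle point to this reaction with a trained classifier, and it reports no path followed from it at a DFT level.

On the lengths, the optimised saddle point has C2-C8 at 1.96 Å and O3-H7 at 1.50 Å and C2-C1 at 2.30 Å and O7-H7 at 1.04 Å at the transition state. We turn to shares of change for the pair at C2: C2-C8 has made 51% of its change in bond order, and C2-C1 has made 65% of its change in bond order. For the pair at H7, O3-H7 has made 25% of its change in bond order, and O7-H7 has made 28% of its change in bond order. Setting a carbon bond against a bond to H7, C2-C8 is further along than O3-H7 at the transition state, and at the transition state, O7-H7 is less advanced than C2-C1. Which side does the saddle point look like? Over the four bonds, the four forming and breaking bonds have made 42% of their change in bond order on average at the transition state, and the saddle point is central.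

Now, how high is it? The calculation gives a barrier above the separate reactants that comes to 79.5 kcal/mol. The two sides compare through a 22.2 kcal/mol reaction energy. For the way back, the computed value is a reverse barrier of 57.2 kcal/mol above the separate products.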